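`C[N+:2](=[CH2:4])[N-:6]C(=O)C(F)(F)F.FC(F)[C:7]#[CH:5]`

The bonds to be made, C4-C5 and N6-C7, and the multiple bonds to be reduced, C4-N2 and C5-C7, stand in the labelled reaction `C[N+:2](=[CH2:4])[N-:6]C(=O)C(F)(F)F.FC(F)[C:7]#[CH:5]>>C[N:2]1[CH2:4][CH:5]=[C:7](C(F)F)[N:6]1C(=O)C(F)(F)F`. The step drawn here, read from left to right, is a 1,3-dipolar cycloaddition of an azomethine imine to an alkyne. On the left stands the azomethine imine `[CH2:4]=[N+:2](C)[N-:6]C(=O)C(F)(F)F`, an open-chain molecule with two formal charges. N2 carries the positive charge and a methyl group, and is double-bonded to the methylene carbon C4. N6, singly bonded to N2, carries the negative charge and a trifluoroacetyl group, attached through its carbonyl carbon. The partner is the alkyne `[CH:5]#[C:7]C(F)F`, with a triple bond between C5 and C7. C5 is the terminal carbon and bears one hydrogen; C7 bears the difluoromethyl group. On the right stands one neutral molecule, `C[N:2]1[CH2:4][CH:5]=[C:7](C(F)F)[N:6]1C(=O)C(F)(F)F`, a five-membered ring of two adjacent nitrogens and three carbons. C4-C5 forms between the methylene carbon and the terminal alkyne carbon. N6-C7 forms between the acylated nitrogen and the carbon with the difluoromethyl group. C4-N2 drops to a single bond. C5-C7 drops to a double bond, the one double bond of the ring. No bond breaks outright in the drawing. All energies are electronic energies in the gas phase; both levels are run on one set of geometries, from B3LYP-D3(BJ)/def2-SVP; a reaction energy is the difference between the separate, relaxed molecules of the two sides. From B3LYP-D3(BJ)/def2-SVP to B3LYP-D3(BJ)/def2-TZVP this step's reaction energy goes from -65.4 kcal/mol to -55.3 kcal/mol; that is a shift of +10.1 kcal/mol. For this class (448 counted steps), the shift has a median of +9.2 kcal/mol, eight of ten from +8.2 kcal/mol to +10.2 kcal/mol; this step, one of those counted, lies inside that span. On a further step of the class, its reaction energy at B3LYP-D3(BJ)/def2-SVP plus 9.2 kcal/mol stands for the one at B3LYP-D3(BJ)/def2-TZVP, give or take 1.0 kcal/mol, that span's farthest reach from its median; such a margin covers the move from one level to the other and says nothing of the error left at the second. Worked on this step, -65.4 kcal/mol plus 9.2 kcal/mol makes -56.2 kcal/mol; the calculation at B3LYP-D3(BJ)/def2-TZVP has -55.3 kcal/mol, 0.9 kcal/mol away, inside the margin; the rule aside, 10.1 kcal/mol separates the value at B3LYP-D3(BJ)/def2-SVP from the value at B3LYP-D3(BJ)/def2-TZVP.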